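The forecaster saw the structures, the bonds that change, the level and the medium, and it saw no computed number. The step as drawn is `N[O:9][CH2:1][CH:8](O)[NH2:5]>>N[O:9][CH:8](O)[CH2:1][NH2:5]`. In the reactant C1 bears the aminooxy group through O9, and C8 bears the hydroxyl group and the amino group through N5. In the product O9 stands on C8 and N5 stands on C1, and the hydroxyl group remains on C8. Two bonds form, C1-N5 and C8-O9, and two break, C1-O9 and C8-N5. The reacting atoms form a ring of four atoms at the transition state.

The forecaster reasoned that the two groups would trade places across the carbon-carbon bond in a single event. It expected each migrating group to bridge both carbons at once. The forecaster judged that such a double shift would be costly, since two bonds would have to be stretched together with only weak compensation from the partial bonds on the other side. It reasoned that the lone pairs on nitrogen and oxygen should ease the bridged structure, but that the cost should remain above that of typical polar reactions. Reactant and product were expected to be of comparable stability, with the step close to thermoneutral. The forecaster inferred a nearly symmetric transition state, neither early nor late. It pictured the forming carbon-oxygen bond as a little shorter than the forming carbon-nitrogen bond, since oxygen should bridge more tightly.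

The computed saddle point has a single imaginary frequency of 904i cm-1. The new bond to nitrogen comes out with C1-N5 at 1.79 Å at the transition state, and its finished length is C1-N5 at 1.45 Å at the product end of the path. The blind forecast of 2.15 Å for C1-N5 at the transition state was 0.36 Å too long. On the oxygen side the optimised structure has C8-O9 at 2.20 Å, next to C8-O9 at 1.41 Å at the product end of the path. The blind forecast of 2.05 Å for C8-O9 at the transition state was 0.15 Å too short, which counts as a hit. The guess that the forming carbon-oxygen bond would be shorter than the forming carbon-nitrogen bond does not hold. The two bonds that break stand at C1-O9 at 2.04 Å and C8-N5 at 1.87 Å. Their starting values are C1-O9 at 1.41 Å at the reactant end of the path and C8-N5 at 1.44 Å.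

A second measure of progress is needed at this point: by bond order is meant the Wiberg bond order in the IAO basis, by charge the IAO charge, at B3LYP-D3(BJ)/def2-SVP. The two new bonds show a C1-N5 bond order of 0.57 at the transition state and a C8-O9 bond order of 0.19. The same structure has a C1-O9 bond order of 0.30 and a C8-N5 bond order of 0.48. C1-N5 has covered 55% of the way to its product bond order, and C8-O9 has covered 17% of the way to its product bond order. On the breaking side, C1-O9 has covered 72% of the way to its product bond order, and C8-N5 has covered 55% of the way to its product bond order. The four forming and breaking bonds have made 50% of their change in bond order on average, with a synchronicity of 0.78 at the transition state. As to where the structure stands on the path, the blind forecast that the transition state would be central holds: this is a central transition state. Along the path the bonds change in one stage. Along the path C1-O9 changes before C8-O9, and along the path C8-N5 changes before C8-O9.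

The atoms that migrate can be followed by their charges. O9 carries a charge of -0.31 e on O9 at the reactant end of the path, and then a charge of -0.56 e on O9 at the transition state. N5 carries a charge of -0.55 e on N5 at the reactant end of the path, and then a charge of -0.58 e on N5 at the transition state.

Energy remains the open question. Here energies are given in electronic energy at M06-2X/def2-TZVP//B3LYP-D3(BJ)/def2-SVP in the gas phase, unless something else is named, and a barrier is counted from the minimum at the reactant end of the path. The two isomers are separated by a reaction energy of -2.4 kcal/mol in electronic energy between the minima at the two ends of the path at M06-2X/def2-TZVP//B3LYP-D3(BJ)/def2-SVP in the gas phase. For the climb to the saddle point, the calculation gives a 97.2 kcal/mol barrier in electronic energy above the minimum at the reactant end of the path at M06-2X/def2-TZVP//B3LYP-D3(BJ)/def2-SVP in the gas phase. The blind forecast of 62.0 kcal/mol for the barrier in electronic energy above the minimum at the reactant end of the path at M06-2X/def2-TZVP//B3LYP-D3(BJ)/def2-SVP in the gas phase was 35.2 kcal/mol too low.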